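I start where the forecaster started. The forecaster reasoned that this should be a sigmatropic shift of an allyl vinyl ether through one cyclic transition state of six atoms. I look at `FC(F)(F)[C:1]([O:6][CH2:7][CH:8]=[CH2:3])=[CH2:4]` myself and trace the ring: C1, O6, C7, C8, C3, C4. That makes six atoms. O6-C7 breaks. C4-C3 forms. C1-O6 rises to a double bond, and so does C7-C8. C4-C1 drops to a single bond, and so does C8-C3. The outcome is `FC(F)(F)[C:1](=[O:6])[CH2:4][CH2:3][CH:8]=[CH2:7]`, a ketone with the trifluoromethyl group still on C1. The shape asked about is the boat.

Now the forecaster's line toward its guesses. The forecaster thought the boat should cost extra energy through eclipsing and poorer overlap between the termini. It reasoned that the trifluoromethyl group on C1 would pull electron density away from that carbon. The forecaster expected this pull to stretch both partial bonds somewhat and to take something off the barrier. It expected the breaking carbon-oxygen bond to be stretched and the forming carbon-carbon bond to be long. The forecaster judged that the step should release energy, so that the transition state should not come late. It pictured both bond changes about midway and guessed a central saddle point.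

I go to the geometry. O6-C7 starts from an O6-C7 distance of 1.42 Å at the reactant end of the path. The calculation gives 2.40 Å for C4-C3 and 1.99 Å for O6-C7 at the transition state. The new bond ends with a C4-C3 distance of 1.54 Å at the product end of the path.

How far has each bond gone? A convention is needed: the bond orders are of Wiberg's kind, in the IAO basis and the charges are IAO charges, at B3LYP-D3(BJ)/def2-SVP. The calculation gives O6-C7 with a bond order of 0.38 at the transition state and C4-C3 with a bond order of 0.30. As shares of the whole change, O6-C7 stands at 59% of its change in bond order, and C4-C3 stands at 30% of its change in bond order. So C4-C3 is less far along than in the forecaster's picture of both changes about midway. Over the pair, the two forming and breaking bonds have made 45% of their change in bond order on average. On the sequence, along the path O6-C7 changes before C4-C3. As for the profile, the path has a single stage.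

Now I need energies, so I fix the terms: the level is ωB97M-V/def2-TZVP//B3LYP-D3(BJ)/def2-SVP in the gas phase and the energies are given in electronic energy with zero-point energy, unless something else is named; a barrier is counted from the minimum at the reactant end of the path. The calculation gives a barrier of 32.2 kcal/mol in electronic energy with zero-point energy above the minimum at the reactant end of the path at ωB97M-V/def2-TZVP//B3LYP-D3(BJ)/def2-SVP in the gas phase. For the whole step it gives a reaction energy of -15.9 kcal/mol in electronic energy with zero-point energy between the minima at the two ends of the path at ωB97M-V/def2-TZVP//B3LYP-D3(BJ)/def2-SVP in the gas phase. I check how the methods spread: on this one geometry the barrier in electronic energy with zero-point energy above the minimum at the reactant end of the path in the gas phase comes to 26.2 kcal/mol at B3LYP-D3(BJ)/def2-SVP, 25.0 kcal/mol at B3LYP-D3(BJ)/def2-TZVP, 35.0 kcal/mol at M06-2X/def2-SVP, 32.2 kcal/mol at ωB97X-D/def2-TZVP and 32.2 kcal/mol at ωB97M-V/def2-TZVP.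

I take the guesses one at a time. On the energy: the blind forecast of 33.0 kcal/mol for the barrier in electronic energy with zero-point energy above the minimum at the reactant end of the path at ωB97M-V/def2-TZVP//B3LYP-D3(BJ)/def2-SVP in the gas phase came out 0.8 kcal/mol too high, which counts as a hit. On the forming bond: the blind forecast of 2.30 Å for C4-C3 at the transition state came out 0.10 Å too short, which counts as a hit. On the breaking bond: the forecast of 1.97 Å for O6-C7 came out 0.02 Å too short, which counts as a hit. On the place of the saddle point: the blind forecast that the transition state would be central holds: the saddle point is central.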